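Exam question: what happens to the bonds and to the energy along the path of `O[CH3:8].N=[C:6]=[N:5][CH:7]=[CH2:2]>>[H]/N=[C:6](\[N:5]=[CH:7]/[CH3:2])[CH2:8]O`?

Two bonds have to be made, C2-H8 and C8-C6, and one has to be broken, C8-H8. In addition, C6-N5 drops to a single bond, C7-N5 rises to a double bond and C2-C7 drops to a single bond.

The structures show where these atoms stand. In `[CH3:8]O`, C8 carries the hydroxyl group and H8. In `[CH2:2]=[CH:7][N:5]=[C:6]=N`, C6 is the central carbon of a chain, with double bonds to N5 and to a terminal nitrogen. N5 is joined by a single bond to C7, and C7 by a double bond to the methylene carbon C2. H8 has to pass from C8 to C2, and C8 has to become attached to C6. In `[H]/N=[C:6]([CH2:8]O)\[N:5]=[CH:7]/[CH3:2]`, C6 carries C8 with its hydroxyl group, a double bond to the terminal nitrogen and a single bond to N5; N5 has a double bond to C7, and C2 is the methyl carbon on C7. At the transition state the reacting atoms C8, H8, C2, C7, N5 and C6 form a ring of six atoms.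

Throughout, by bond order is meant the Wiberg bond order in the IAO basis, by charge the IAO charge. Where on the path does the transition state lie, and how high is it? How far has each bond come there? In how many stages do the bonds change?

Energies come next, and barriers are counted from the complex of the two partners; unless something else is named they are given in electronic energy, in the gas phase, at B3LYP-D3(BJ)/def2-SVP. The distances to watch are those of the three bonds that form or break. At 1% of the stretch of the path in which the bonds change the electronic energy at B3LYP-D3(BJ)/def2-SVP in the gas phase is 23.7 kcal/mol above the complex of the two partners, with C2-H8 at 1.93 Å (bond order 0.05), C8-C6 at 2.55 Å (0.03), C8-H8 at 1.09 Å (0.88).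

Now to the top of the path. The transition state lies at 33% of the stretch of the path in which the bonds change. For this transition state the calculation finds a 54.3 kcal/mol barrier in electronic energy above the complex of the two partners at B3LYP-D3(BJ)/def2-SVP in the gas phase. Beside it stands a 59.0 kcal/mol barrier in electronic energy above the complex of the two partners at ωB97M-V/def2-TZVP//B3LYP-D3(BJ)/def2-SVP in the gas phase.

How far have the bonds come at this point? Judged by how far the bond changes have come, the transition state is central. Taking the bonds in pairs, at the transition state, C8-C6 is less advanced than C2-H8. At the transition state, C8-H8 and C2-H8 are about equally far along, and at the transition state, C8-H8 is further along than C8-C6.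

The midpoint of each change can be located on the path as well. For the new bond to H8, C2-H8 is half changed at 30% of the stretch of the path in which the bonds change. For the bond that breaks, C8-H8 is half changed at 28% of that stretch. For the new carbon-carbon bond, C8-C6 is half changed at 50% of that stretch. As for the number of stages, along the path the bonds change in one stage.

Now the same three distances once more, on the other side of the transition state. At 96% of the stretch of the path in which the bonds change the electronic energy at B3LYP-D3(BJ)/def2-SVP in the gas phase is 9.5 kcal/mol above the complex of the two partners, with C2-H8 at 1.09 Å (bond order 0.92), C8-C6 at 1.84 Å (0.82), C8-H8 at 2.14 Å (0.01). The point at 96% of that stretch is not the path's end: its energy stands 26.4 kcal/mol above the minimum at the product end of the path. The step as a whole has a -16.9 kcal/mol reaction energy in electronic energy between the minima at the two ends of the path at B3LYP-D3(BJ)/def2-SVP in the gas phase.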